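What changes in the step `CN(C)[C:5](=[CH2:7])[CH2:4][Se@:3](C)=[O:2]>>CN(C)[C:5]([CH2:7][O:2][Se:3]C)=[CH2:4]`, atom by atom, and what barrier does the calculation give for it, and what does that barrier say for a next step of its class?

C7-O2 has to be made and C4-Se3 has to be broken. As drawn, from left to right, this step is a [2,3]-sigmatropic rearrangement of an allylic sulfoxide or selenoxide (the Mislow-Evans type).

The reactant is a selenium compound built on a chain of three carbons, C7, C5 and C4. C7 is a terminal methylene carbon, joined by the double bond to C5. C5, the middle carbon, carries a dimethylamino group through its nitrogen and is joined by a single bond to C4. C4 is a methylene carbon bonded to Se3. Se3 carries a methyl group and the doubly bonded oxygen O2, and it is drawn as a stereocentre. Both structures are neutral as drawn, and they are isomers.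

One bond forms and one breaks. C7-O2 is the new bond, and it joins the oxygen to the end of the chain that has no bond to selenium in the reactant. C4-Se3 is lost. Se3-O2 drops to a single bond, C7-C5 drops to a single bond, and C5-C4 rises to a double bond. At the saddle point O2, Se3, C4, C5 and C7 form a ring of five atoms.

In the product `[CH2:4]=[C:5]([CH2:7][O:2][Se:3]C)N(C)C`, O2 links C7 to Se3, selenium bears only that oxygen and its methyl group and is drawn with no stereocentre, and C4 is the new terminal methylene carbon.

Barriers from the reactant at its lowest located minimum, in electronic energy, in the gas phase, on geometries optimised at B3LYP-D3(BJ)/def2-SVP. At B3LYP-D3(BJ)/def2-SVP this step's barrier is 13.0 kcal/mol, at B3LYP-D3(BJ)/def2-TZVP 16.3 kcal/mol: a move by +3.3 kcal/mol. Over 114 steps of the class, computed alike, that change has a median of +5.9 kcal/mol; its middle eight tenths run from +2.4 kcal/mol to +7.3 kcal/mol: this step lies inside that span. What to allow for on a next step of this class computed alike: 3.5 kcal/mol around the barrier at B3LYP-D3(BJ)/def2-SVP with the class's median added, as in eight of ten or more of these steps. On this step itself 13.0 kcal/mol with the median added gives 18.9 kcal/mol, 2.6 kcal/mol from the 16.3 kcal/mol at B3LYP-D3(BJ)/def2-TZVP: within that allowance; taken as it is, the barrier at B3LYP-D3(BJ)/def2-SVP misses that at B3LYP-D3(BJ)/def2-TZVP by 3.3 kcal/mol; this step is itself among the 114 steps counted.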